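Student: What does it take for carbon monoxide to slip into the bond between nitrogen and the formyl carbon of this amide, and what does the saddle point look like?

Tutor: Begin as a forecaster would who has nothing but the drawings. The forecaster thought at once of an insertion that nothing helps along. It reasoned that the amide bond to be broken should resist stretching, since the nitrogen lone pair would be shared with the formyl carbonyl. It reasoned too that the attacking carbon would be a poor partner toward a neutral amide in either electronic role. With one strong bond to give up and two new ones to make within a triangle of atoms, the forecaster expected a very high barrier.

On the geometry, the forecaster argued that the nitrogen lone pair would be the better donor toward the incoming carbon. The new bond from nitrogen to that carbon should then already be close to a full single bond at the saddle point. The old bond from nitrogen to the formyl carbon was expected to be stretched a great deal before the triangle could open. From new bonds largely made and the old one largely broken, the forecaster concluded that the transition state would be late.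

Now the structures themselves. The reaction is `[C-:4]#[O+:1].C[NH:9][CH:5]=O>>C[NH:9][C:4](=[O:1])[CH:5]=O`. To fix the names, partner A is `[C-:4]#[O+:1]`, which bears O1 and C4, and partner B is `C[NH:9][CH:5]=O`, which bears C5 and N9. Reading the drawings, C5-C4 forms, N9-C4 forms, and N9-C5 breaks. The product is `C[NH:9][C:4](=[O:1])[CH:5]=O`, in which C4 stands between N9 and C5. At the transition state C4, C5 and N9 make a ring of three atoms, and O1 stays outside it, attached to C4.

Take the geometry next, starting with the new bond from nitrogen. The optimised saddle point has N9-C4 at 1.79 Å at the transition state, and the same bond ends as N9-C4 at 1.35 Å at the product end of the path. For this distance, the blind forecast of 1.62 Å for N9-C4 at the transition state is 0.17 Å shorter than the calculated value. The old amide bond starts as N9-C5 at 1.36 Å at the reactant end of the path and is found as N9-C5 at 1.63 Å at the transition state. Here the forecast of 1.90 Å for N9-C5 is 0.27 Å longer than the calculated value. Setting the two nitrogen distances side by side, N9-C5 at the transition state, 1.63 Å, is shorter than N9-C4, 1.79 Å. The third edge of the triangle shows C5-C4 at 1.61 Å at the transition state, against C5-C4 at 1.53 Å at the product end of the path.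

Lengths say only so much about how far a bond has changed, and bond orders speak to that directly. One convention is needed: bond orders are Wiberg bond orders in the IAO basis and charges are IAO charges, at B3LYP-D3(BJ)/def2-SVP. By this count, C5-C4 has covered 81% of the way to its product bond order at the transition state. For the bonds at nitrogen, N9-C4 has covered 43% of the way to its product bond order, and N9-C5 has covered 46% of the way to its product bond order. In the calculation, C5-C4 is further along than N9-C4 at the transition state, and C5-C4 is further along than N9-C5 at the transition state. Over the whole triangle, the three forming and breaking bonds have made 57% of their change in bond order on average at the transition state. On where the saddle point sits along the way, the blind forecast that the transition state would be late does not hold: this is a central transition state. As to the course of the path, the path runs in two stages through a single transition state, with no minimum between them.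

That leaves your question about the height. Before any energy, note that the level is ωB97M-V/def2-TZVP//B3LYP-D3(BJ)/def2-SVP in the gas phase and the energies are given in electronic energy, unless something else is named; a barrier is counted from the separated molecules. It helps to ask what each molecule pays to reach its shape at the saddle point. On that score, the electronic distortion energy of partner A at B3LYP-D3(BJ)/def2-SVP in the gas phase, 1.3 kcal/mol, is smaller than that of partner B, 33.7 kcal/mol. The whole ledger is this: the 1.3 kcal/mol of electronic energy to distort partner A, the 33.7 kcal/mol of electronic energy to distort partner B and the electronic interaction energy of 21.7 kcal/mol between them add up to the barrier of 56.7 kcal/mol in electronic energy above the separated molecules at B3LYP-D3(BJ)/def2-SVP in the gas phase. With the energy refined on the same geometry, the climb comes out as a barrier of 63.8 kcal/mol in electronic energy above the separated molecules at ωB97M-V/def2-TZVP//B3LYP-D3(BJ)/def2-SVP in the gas phase. The blind forecast of 68.0 kcal/mol for the barrier in electronic energy above the separated molecules at ωB97M-V/def2-TZVP//B3LYP-D3(BJ)/def2-SVP in the gas phase lies 4.2 kcal/mol over the calculated value.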